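Question: in the step `C/[C:6]([CH3:8])=[C:9](\c1ccc(F)cc1)[CH:3]=[O:4]>>C[C:6](=[CH2:8])/[C:9](c1ccc(F)cc1)=[CH:3]\[OH:4]`, which bonds have to be made and broken, and what does the drawing show on each side?

The bond to be made is H8-O4, and the bond to be broken is H8-C8. The step drawn here, read from left to right, is a [1,5] sigmatropic shift of hydrogen from a methyl group, cis to the carbonyl group, to the oxygen of an enone or enal, giving a dienol.

The reactant is a single molecule, an enal, in which the aldehyde carbon C3 is double-bonded to O4 and single-bonded to C9, while C6 and C9 share the carbon-carbon double bond. On this side H8 is one of the three hydrogens of the methyl carbon C8, which is attached to C6. C6 carries a second methyl group, and C9 carries a para-fluorophenyl group.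

The product is a single molecule too, a dienol and an isomer of the reactant. H8 is now the hydroxyl hydrogen on O4, and C8 is a methylene end. C8-C6 rises to a double bond, and C6-C9 drops to a single bond. C9-C3 rises to a double bond, and C3-O4 drops to a single bond. The diene unit of the product runs from C8 through C6 and C9 to C3. As drawn on the product side, C6 and O4 stand cis across the double bond between C9 and C3.

The class is one in which one molecule becomes another; for both reaction energies the reactant side's energy is taken off the product side's: a difference between the reactant and the product, each at its lowest located minimum; the level is B3LYP-D3(BJ)/def2-SVP in the gas phase, for geometries and harmonic frequencies too; each species counts as an ideal gas at 1 atm, 298.15 K. This step has an electronic reaction energy of 8.3 kcal/mol; in free energy it stands at 9.3 kcal/mol: a correction of +1.0 kcal/mol. The entropy term alone comes to +0.4 kcal/mol: as many molecules leave as entered, and what changes is mostly vibration; the remaining +0.6 kcal/mol of the correction comes from zero-point energy and thermal enthalpy. Whatever the class, over 14,077 computed steps in which one molecule becomes another, the largest with 26 non-hydrogen atoms, 0.0 kcal/mol is the median correction, and from -1.7 kcal/mol to +2.8 kcal/mol lie four in five; for a step whose class is not counted, that gives: the electronic reaction energy as it stands, margin 2.8 kcal/mol. Within the class, over 153 counted steps, the correction has its median at +1.3 kcal/mol; +0.9 kcal/mol to +1.9 kcal/mol holds four of five; this step lies inside that range. The finer rule puts the reaction energy in free energy of a further step of the class at its electronic reaction energy plus 1.3 kcal/mol, margin 0.6 kcal/mol (how far that range reaches from its median); it is the correction's spread that the margin measures: how accurate the reaction energy is at this level is another matter. Here the rule by the count of molecules leaves 8.3 kcal/mol as it stands, and the calculation gives 9.3 kcal/mol: a gap of 1.0 kcal/mol, inside that rule's margin of 2.8 kcal/mol. The class's rule, worked likewise: 8.3 kcal/mol plus 1.3 kcal/mol gives 9.6 kcal/mol, 0.3 kcal/mol from the computed 9.3 kcal/mol, inside the class's margin of 0.6 kcal/mol; the nearer estimate is the class's.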